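`[H]/N=C(/N)[CH:9]=[O:5].C[CH:8]=[O:6]`

The ring of the reacting atoms at the saddle point has four atoms: C9, O6, C8 and O5. The carbonyl group of `[H]/N=C(/N)[CH:9]=[O:5]` brings C9 and O5, and the carbonyl group of `C[CH:8]=[O:6]` brings C8 and O6. C9-O6 and C8-O5 are the new bonds. C9-O5 drops to a single bond, and so does C8-O6. The product is `[H]/N=C(/N)C1OC(C)O1`. The saddle point and the minima on both sides were optimised at B3LYP-D3(BJ)/def2-SVP in the gas phase; every other level in this discussion is a single point on those structures.

A barrier for this step is always a barrier at some level. Two questions are open. How high is the barrier at the level of the optimisation? And how far does the number differ at B3LYP/def2-SVP and at ωB97M-V/def2-TZVP?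

For the energies, what follows is electronic energy at B3LYP-D3(BJ)/def2-SVP in the gas phase wherever nothing else is named, with each barrier counted from the separated molecules. Starting with the level of the optimisation, the calculation gives a barrier in electronic energy above the separated molecules at B3LYP-D3(BJ)/def2-SVP in the gas phase that comes to 39.1 kcal/mol. The first single point yields a barrier in electronic energy above the separated molecules at B3LYP/def2-SVP//B3LYP-D3(BJ)/def2-SVP in the gas phase that comes to 42.5 kcal/mol. The second single point yields a barrier in electronic energy above the separated molecules at ωB97M-V/def2-TZVP//B3LYP-D3(BJ)/def2-SVP in the gas phase that comes to 37.9 kcal/mol.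

These calculations speak for this one saddle point and these three levels alone. Each single point can now be placed beside the level of the optimisation, in the same sequence. For the first of them, set against B3LYP-D3(BJ)/def2-SVP, B3LYP/def2-SVP//B3LYP-D3(BJ)/def2-SVP raises the barrier, counted from the separated molecules, by 3.5 kcal/mol, both in electronic energy in the gas phase. For the second, set against B3LYP-D3(BJ)/def2-SVP, ωB97M-V/def2-TZVP//B3LYP-D3(BJ)/def2-SVP lowers the barrier, counted from the separated molecules, by 1.2 kcal/mol, both in electronic energy in the gas phase.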